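`Fc1c(F)c(F)c([C:1]2=[C:5](Cl)[C:2](=[O:8])[C:10](=[O:9])[O:6]2)c(F)c1F`

C1 carries a pentafluorophenyl ring, and C5, joined to C1 by a double bond, carries a chlorine atom. Next to C5 stands C2, a ketone carbon bearing O8, and next to C2 stands C10, a carbonyl carbon bearing O9. C10 is also bonded to O6, and O6 is bonded to C1, which closes a five-membered ring of four carbons and one oxygen.

The reaction as drawn is `Fc1c(F)c(F)c([C:1]2=[C:5](Cl)[C:2](=[O:8])[C:10](=[O:9])[O:6]2)c(F)c1F>>[O+:9]#[C-:10].Fc1c(F)c(F)c([C:1](=[O:6])[C:5](Cl)=[C:2]=[O:8])c(F)c1F`. The step drawn here, read from left to right, is a loss of carbon monoxide from a furan-2,3-dione to an alpha-oxoketene.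

Which atoms leave the ring? C10 and O9 leave as the small product, `[C-:10]#[O+:9]`. Two bonds break to free them: O6-C10 and C10-C2. C10 has no other ring neighbour, so the five-membered ring is gone and an open chain remains. In the small molecule C10-O9 rises to a triple bond, drawn with a formal negative charge on C10 and a formal positive charge on O9.

What becomes of the open chain? O6 now has C1 as its one neighbour, and O6-C1 rises to a double bond. C1 is thereby a ketone carbon bearing the pentafluorophenyl ring. C5-C1 drops to a single bond, and C2-C5 rises to a double bond. C2 now carries double bonds on each side, to C5 and to O8, as the ketene carbon of `[O:8]=[C:2]=[C:5](Cl)[C:1](=[O:6])c1c(F)c(F)c(F)c(F)c1F`. C2-O8 is drawn double on each side of the arrow.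

What stays in place? The chlorine atom remains on C5 and the pentafluorophenyl ring remains on C1, and the bonds to these two groups are absent from the list of changes.

Counted from the reactant at its lowest located minimum: electronic energies, gas phase, geometries from B3LYP-D3(BJ)/def2-SVP throughout. Between B3LYP-D3(BJ)/def2-SVP and ωB97M-V/def2-TZVP this step's barrier moves by -0.9 kcal/mol: from 30.1 kcal/mol to 29.2 kcal/mol. The 219 steps of its class computed alike show -0.5 kcal/mol in the median for that change, eight of ten between -2.4 kcal/mol and +0.3 kcal/mol: this step lies inside that span. A small median move, -0.5 kcal/mol: on a next step of this class computed alike allow for 1.9 kcal/mol around the barrier at B3LYP-D3(BJ)/def2-SVP with the median added: so near the sum came to the barrier at ωB97M-V/def2-TZVP in eight of ten or more of these steps. This step's own sum, 29.6 kcal/mol, misses its barrier at ωB97M-V/def2-TZVP by 0.4 kcal/mol: within the allowance.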